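Which groups sit at the reacting atoms of this azimine and this alkyne, and what is bonded to what once the two have joined?

Let us read it from the drawing: `C/[N:1]=[N+:4](\C)[N-:7]c1cc(F)cc(F)c1.C[C:9]#[CH:6]>>C[N:1]1[N:4](C)[N:7](c2cc(F)cc(F)c2)[CH:6]=[C:9]1C`.

As drawn, from left to right, this step is a 1,3-dipolar cycloaddition of an azimine to an alkyne.

Start with the azimine, a chain of three nitrogens: N1, N4 and N7. N1 carries a methyl group and is joined to N4 by a double bond. N4, the middle nitrogen, carries a second methyl group and a formal positive charge. N7, at the other end of the chain, is linked to N4 by a single bond; it carries a formal negative charge and a phenyl ring with fluorine at both meta positions. The alkyne is propyne. Its triple bond runs between C9, which carries a methyl group, and C6, which carries a hydrogen.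

The product side holds a single molecule, a five-membered ring of three nitrogens and two carbons, drawn with no formal charges. Two bonds are new there: N1-C9 forms, and N7-C6 forms. In the ring, the two methyl-bearing atoms N1 and C9 are neighbours, and so are N7 with its aryl ring and C6 with its hydrogen. No pair of atoms bonded on the left comes apart on the right. N1-N4 drops to a single bond, and C9-C6, a triple bond on the left, is a double bond in the ring.

By reaction energy is meant the difference between the separate, relaxed molecules of the two sides; the comparison is of electronic energies in the gas phase; the geometries come from B3LYP-D3(BJ)/def2-SVP and stay the same at both levels.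

From B3LYP-D3(BJ)/def2-SVP to B3LYP-D3(BJ)/def2-TZVP this step's reaction energy goes from -66.4 kcal/mol to -56.9 kcal/mol: a shift of +9.5 kcal/mol.

Over 413 counted steps of this class, the shift has a median of +9.5 kcal/mol, eight of ten from +7.8 kcal/mol to +11.4 kcal/mol; this step, one of those counted, lies inside that span.

Given a further step of the class, add 9.5 kcal/mol to the value at B3LYP-D3(BJ)/def2-SVP, and the result estimates its reaction energy at B3LYP-D3(BJ)/def2-TZVP, allowing 1.9 kcal/mol (how far the span above reaches from its median); what the margin covers is the shift's spread among the counted steps, not the error of either level.

Worked on this step, -66.4 kcal/mol plus 9.5 kcal/mol makes -56.9 kcal/mol: the value at B3LYP-D3(BJ)/def2-TZVP, to the tenth.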